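`[CH:9]#[N+:3][O-:6].COC[CH:4]=[CH2:1]`

The ring of atoms in which the bonds change holds C9, N3, O6, C4 and C1, and the reaction as drawn is `[CH:9]#[N+:3][O-:6].COC[CH:4]=[CH2:1]>>COC[C@H:4]1[O:6][N:3]=[CH:9][CH2:1]1`. The step drawn here, read from left to right, is a 1,3-dipolar cycloaddition of a nitrile oxide to an alkene. The left side holds two molecules. The first is the parent nitrile oxide, in which C9 carries one hydrogen, N3 a formal positive charge and O6 a formal negative charge. The second is allyl methyl ether, whose double bond C1-C4 joins a methylene end, C1, to C4, the carbon that bears the methoxymethyl group. The right side holds one molecule, a dihydroisoxazole, a neutral five-membered ring of three carbons, one nitrogen and one oxygen. Two bonds form: C9-C1, from the nitrile oxide carbon to the methylene end, and O6-C4, from the oxygen to the substituted carbon. No bond is drawn as broken. C1-C4 drops to a single bond. C9-N3 is drawn triple on the left and double on the right. The formal charges on N3 and O6 are absent from the right side. C4 is a stereocentre on the right side, drawn in one configuration. Both reaction energies are taken between the separate, relaxed molecules of the two sides, the reactant side's energy being taken off the product side's; throughout this class two molecules become one; the geometries, the harmonic frequencies and the energies all come from one level, B3LYP-D3(BJ)/def2-SVP in the gas phase. This step's reaction energy: -46.3 kcal/mol in electronic energy, -40.8 kcal/mol with zero-point energy; the correction is +5.5 kcal/mol. Zero-point energy is what vibrations hold even at absolute zero; where two molecules join, part of their translation and rotation turns into new vibrations, which add to the product side's zero-point energy. Whatever the class, over 22,029 computed steps in which two molecules become one, the largest with 28 non-hydrogen atoms, the median of the corrections is +4.5 kcal/mol and four in five fall between +3.4 kcal/mol and +5.6 kcal/mol; without a class to go by, the estimate is the electronic reaction energy plus 4.5 kcal/mol, give or take 1.1 kcal/mol. That count is mostly of cycloadditions, though, and a whole class of any kind can lie outside its margin. Narrowed to this class (1,539 counted steps) the median correction is +3.8 kcal/mol and four in five fall between +3.0 kcal/mol and +4.6 kcal/mol; this step's own correction lies over that range. The finer rule puts the reaction energy with zero-point energy of a further step of the class at its electronic reaction energy plus 3.8 kcal/mol, margin 0.8 kcal/mol, as far as that range reaches from the median; the two margins come from how far the corrections scatter; the error of the level itself is in neither. Worked on this step, the rule by the count of molecules gives -41.8 kcal/mol; computed: -40.8 kcal/mol; 1.0 kcal/mol apart, inside the count's margin of 1.1 kcal/mol. The class's rule, worked likewise: -46.3 kcal/mol plus 3.8 kcal/mol gives -42.5 kcal/mol, 1.7 kcal/mol from the computed -40.8 kcal/mol, outside the class's margin of 0.8 kcal/mol; the nearer estimate is the coarser one.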